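Let us begin at the reactant end of the path, where every bond stands as drawn, and put the whole reaction on the board: `C[C:4](Cl)=[C:5]=O.CC(C)[CH:3]=[C:2]=O>>CC(C)[C@@H:3]1[C:5](=O)[C@@:4](C)(Cl)[C:2]1=O`. As drawn, from left to right, this step is a [2+2] cycloaddition of two ketenes to a cyclobutane-1,3-dione.

We take the left molecule on its own, `C[C:4](Cl)=[C:5]=O`. C4 carries a methyl group and a chlorine, and it is doubly bonded to C5, which is doubly bonded to oxygen. The right molecule, `CC(C)[CH:3]=[C:2]=O`, is built on the same three-atom chain: C3 carries an isopropyl group and a hydrogen, and it is doubly bonded to C2, which is doubly bonded to oxygen. So each molecule offers one carbon with substituents and one carbon with an oxygen.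

Now we read the other side of the arrow, `CC(C)[C@@H:3]1[C:5](=O)[C@@:4](C)(Cl)[C:2]1=O`. It is a four-membered ring with two carbonyl groups opposite each other. Going round the ring we meet C3, C5, C4 and C2. C4 keeps its methyl group and its chlorine, C3 keeps its isopropyl group and its hydrogen, and C2 and C5 keep their oxygens.

Comparing the two sides, we see what has to happen. C4-C2 is a new bond, and C5-C3 is a new bond. In each of them a carbon with substituents meets the oxygen-bearing carbon of the other molecule. C4-C5 drops to a single bond, and C3-C2 drops to a single bond.

That leaves us with the things the drawing cannot tell us. How high is the climb between the two ends? Where along the path does the transition state lie? And do C4-C2 and C5-C3 change together, or one after the other?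

To talk about energies we agree on one convention: barriers are counted from the complex of the two partners; unless something else is named they are given in electronic energy, in the gas phase, at B3LYP-D3(BJ)/def2-SVP. For the bonds, bond orders are Wiberg bond orders in the IAO basis.

We keep two gaps in view, C4-C2 and C5-C3, and we note the energy beside them. In the calculation, 2% into the stretch of the path in which the bonds change, the electronic energy at B3LYP-D3(BJ)/def2-SVP in the gas phase stands at 11.1 kcal/mol above the complex of the two partners; C4-C2 is 2.41 Å long (bond order 0.10), C5-C3 is 2.94 Å long (0.01).

Now we move along the path and look for the top of the climb. The transition state lies at 26% of the stretch of the path in which the bonds change. Judged by how far the bond changes have come, the transition state is early. Here the calculation gives a barrier of 20.6 kcal/mol in electronic energy above the complex of the two partners at B3LYP-D3(BJ)/def2-SVP in the gas phase. Beside it we write a barrier of 23.0 kcal/mol in electronic energy above the complex of the two partners at ωB97M-V/def2-TZVP//B3LYP-D3(BJ)/def2-SVP in the gas phase.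

We return to the pair of new bonds. Do they change as one? Along the path C5-C3 lags behind C4-C2.

We now go to the other side of the top and read the two gaps again, with C5-C3 as the bond to watch. The computed path has it that 75% into the stretch of the path in which the bonds change, the electronic energy at B3LYP-D3(BJ)/def2-SVP in the gas phase stands at 2.7 kcal/mol above the complex of the two partners; C4-C2 is 1.55 Å long (bond order 0.89), C5-C3 is 2.00 Å long (0.64). At 75% of that stretch the path is not yet at its end: the energy there lies 32.3 kcal/mol above the minimum at the product end of the path. Across the whole path we write down a reaction energy of -29.6 kcal/mol in electronic energy between the minima at the two ends of the path at B3LYP-D3(BJ)/def2-SVP in the gas phase.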